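Student: When people quote "the barrier" of a step, what exactly are they quoting, given that one saddle point can carry several numbers?

Tutor: Start with the bonds to make and break in this reaction: `CO[C:5](=O)[C@:8]1(C)[CH:7]=[CH:2][C:9](C2OCCO2)=[CH:4]1>>CO[C:5](=O)[C@H:7]1[C:8](C)=[CH:4][C:9](C2OCCO2)=[CH:2]1`. C5-C7 forms and C5-C8 breaks. C5 is the carbonyl carbon of the ester group. It starts on C8, the ring carbon that also bears the methyl group, and it ends on C7, the neighbouring ring carbon. In the ring, C8-C4 rises to a double bond and C2-C9 rises to a double bond, while C7-C2 drops to a single bond and C9-C4 drops to a single bond. The dioxolane group stays on C9.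

As drawn, from left to right, this step is a [1,5]-sigmatropic shift of an acyl group around a cyclopentadiene ring.

What is open? How high is the saddle point? From which minimum does the count begin? And what happens to the number when the same geometries are taken to other levels?

We need a convention before any energy. Energies are given in electronic energy at ωB97M-V/def2-TZVP//B3LYP-D3(BJ)/def2-SVP in the gas phase, unless something else is named, and a barrier is counted from the reactant at its lowest located minimum. On that count the step has a barrier of 30.0 kcal/mol in electronic energy above the reactant at its lowest located minimum at ωB97M-V/def2-TZVP//B3LYP-D3(BJ)/def2-SVP in the gas phase.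

Now the starting point. The reactant end of the path is a minimum of its own, and a count can begin there too. That second zero gives a barrier of 29.7 kcal/mol in electronic energy above the minimum at the reactant end of the path at ωB97M-V/def2-TZVP//B3LYP-D3(BJ)/def2-SVP in the gas phase.

Next comes the level of theory. Keep the geometries as they are and change only the method that supplies the energy. On the geometries optimised at B3LYP-D3(BJ)/def2-SVP, the saddle point's and those of the minima on both sides, the barrier in electronic energy above the reactant at its lowest located minimum in the gas phase comes to 27.4 kcal/mol at B3LYP-D3(BJ)/def2-SVP, 27.1 kcal/mol at M06-2X/6-31G(d), 25.7 kcal/mol at PBE0-D3(BJ)/def2-SVP, 29.7 kcal/mol at ωB97X-D/6-311+G(d,p) and 30.0 kcal/mol at ωB97M-V/def2-TZVP. Each of these can also be set against the level that produced the geometries. Against that starting level, going from B3LYP-D3(BJ)/def2-SVP to M06-2X/6-31G(d)//B3LYP-D3(BJ)/def2-SVP, in electronic energy in the gas phase, moves the barrier, counted from the reactant at its lowest located minimum, by 0.3 kcal/mol, which counts as about the same. Likewise, going from B3LYP-D3(BJ)/def2-SVP to PBE0-D3(BJ)/def2-SVP//B3LYP-D3(BJ)/def2-SVP, in electronic energy in the gas phase, lowers the barrier, counted from the reactant at its lowest located minimum, by 1.7 kcal/mol. In the same way, going from B3LYP-D3(BJ)/def2-SVP to ωB97X-D/6-311+G(d,p)//B3LYP-D3(BJ)/def2-SVP, in electronic energy in the gas phase, raises the barrier, counted from the reactant at its lowest located minimum, by 2.3 kcal/mol.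

Where does the step lead? The path ends with a reaction energy of -3.7 kcal/mol in electronic energy between the minima at the two ends of the path at B3LYP-D3(BJ)/def2-SVP in the gas phase. It also ends with a reaction energy of -2.8 kcal/mol in electronic energy between the minima at the two ends of the path at ωB97M-V/def2-TZVP//B3LYP-D3(BJ)/def2-SVP in the gas phase.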